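Student: What happens when methanethiolate meets this ring with two chlorines on it?

Tutor: How high is the barrier for putting sulfur on that ring in place of one chlorine? Look at the step as drawn: `c1cc(Cl)n(-c2c(c(C(NC3CCCCC3)=O)nn2-c2c(Cl)cc(cc2)Cl)C)[c:4]1[Cl:1].C[S-:2]>>N(C(=O)c1c(c(n(-c2c(cc(cc2)Cl)Cl)n1)-n1c(Cl)cc[c:4]1[S:2]C)C)C1CCCCC1.[Cl-:1]`. As drawn, the step is an attack by an anion at an aromatic carbon that bears a halogen.

One bond forms and one breaks: C4-S2 forms, and C4-Cl1 breaks. The substrate holds a five-membered ring with one nitrogen, and each carbon next to that nitrogen bears a chlorine. C4 is one of those two carbons, and Cl1 is the chlorine on it. That nitrogen is bonded to a second five-membered ring, which bears a methyl group on the adjacent carbon and a dichlorophenyl group on the adjacent nitrogen. The second chlorine of the first ring stands unchanged in the product, and the other leaving partner is a chloride ion.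

Now the open questions. How long are the two reacting bonds at the transition state? The substrate has C4-Cl1 of length 1.70 Å at the path's start. Beside it, the computation finds C4-S2 of length 2.31 Å and C4-Cl1 at 1.81 Å in the transition structure. The product has a C4-S2 separation of 1.75 Å at the end of the path.

A word on terms: Wiberg bond orders and charges are those of GFN2-xTB. How far have the two bonds changed in the picture of the saddle point? That picture carries a C4-S2 bond order of 0.38 at the transition state and a C4-Cl1 bond order of 0.88.

Which partner gives electrons? The methanethiolate has given up charge at the saddle point, and the substrate has taken up charge at the transition state.

Now back to your height. The zero is the partners' complex, with gas-phase electronic energy, save where noted. OrbMol v2 (a neural network potential) produced both energies and geometries. For this step the computation finds a barrier of 20.6 kcal/mol. One starting conformer stands behind the barrier.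

And where does the step finish? The substrate and methanethiolate go over to the two products with a reaction energy that comes to -42.4 kcal/mol from one end of the path to the other, the products lying together as one complex. The potential mimics ωB97M-V/def2-TZVPD. A correction fitted to DFT on like steps lowered the energy of the saddle point by three tenths of a kcal/mol.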